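`C[C@H]1[NH:7][C@H:6]1C#N>>C[C@H]1[NH2+:7][C-:6]1C#N` is the first reaction, `C[C:2](=O)[C:4](O)(O)[C:1](O)=[O:5]>>C[C:2](=O)[O:5][C:1](O)=[C:4](O)O` the second reaction. Which has the higher barrier, the hydrogen shift from carbon to nitrogen in the cyano-substituted three-membered ring or the acetyl shift from carbon to oxygen in the keto acid, and does the gap between the two keep its size on the way from electronic energy to free energy?

Structures before anything else. The first reaction starts from `C[C@H]1[NH:7][C@H:6]1C#N`, a ring of three atoms: N7, C6 and a further carbon. The further carbon carries a methyl group and one hydrogen and takes no part in the change. C6 carries the cyano group and the hydrogen H6. N7 carries one hydrogen of its own. Two bonds change, one of each kind. C6-H6 breaks. N7-H6 forms. C6 and N7 are direct neighbours in the ring, and H6 goes from one to the other. On the product side, `C[C@H]1[NH2+:7][C-:6]1C#N`, N7 holds two hydrogens and a formal positive charge, while C6 holds no hydrogen and a formal negative charge. The ring of three atoms, the methyl group and the cyano group are drawn the same on both sides. New in the product: a nitrogen with four bonds next to a carbon with three, plus and minus on adjacent ring atoms, within one neutral molecule. Small detail for myself: the reactant drawing has a stereo mark on each ring carbon, the product drawing has none on C6. Bonds to hydrogen in the reactant: three in the methyl group, one on the methyl-bearing ring carbon, one on N7, and the one from C6 to H6. Six.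

The second reaction starts from `C[C:2](=O)[C:4](O)(O)[C:1](O)=[O:5]`, an open chain of four carbons: a methyl carbon, then C2, C4 and C1. C2 is a ketone carbon, and with its methyl group it makes an acetyl group. C4 bears two hydroxyl groups. C1 is the carbon of a carboxylic acid group, double bonded to O5 and bearing a hydroxyl group. Here C4-C2 breaks and C2-O5 forms: the acetyl group leaves C4 and lands on O5. Along with it, C4-C1 rises to a double bond. C1-O5 drops to a single bond. At the saddle point the reacting atoms C2, C4, C1 and O5 form a ring of four atoms. The product `C[C:2](=O)[O:5][C:1](O)=[C:4](O)O` is an acetate ester in which O5 bridges C2 and C1. What was the acid carbon is now one end of a carbon-carbon double bond, and three hydroxyl groups sit on the two alkene carbons, two on C4 and one on C1. Bonds to hydrogen in the reactant: three in the methyl group, three in the hydroxyl groups. Six again, and every one of them is drawn on both sides.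

Alike, read off the drawings: in each case a group leaves a carbon and ends on a heteroatom, and every atom of the reactant is still there in the product. Unlike, among other things: what travels is a single hydrogen in one case and a whole acetyl group in the other. H6 moves between two atoms bonded to each other, whereas the acetyl group moves from C4 to O5, two atoms joined through C1. One molecule has a ring, a nitrogen and a cyano group and contains no oxygen; the other is an open chain full of oxygen and contains no nitrogen. One product is drawn with formal charges, the other with none. Sorted by what moves and by how many molecules stand on each side, in the first reaction a hydrogen is among the atoms whose bonds form or break, in the second reaction none is; both start from one molecule and end as one.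

The level is ωB97M-V/def2-TZVP on geometries from B3LYP-D3(BJ)/def2-SVP in the gas phase throughout; each barrier is counted from the minimum at the reactant end of the path. Temperature 298.15 K; zero-point and thermal terms from a frequency calculation at B3LYP-D3(BJ)/def2-SVP. From electronic energy to free energy, the first reaction's barrier in kcal/mol reads 62.6 (electronic energy), 59.1 (zero-point energy added), 59.1 (enthalpy), 59.1 (free energy, harmonic, 1 atm), 59.1 (free energy, low modes after Grimme, 1 M). For the second reaction, in kcal/mol: 58.8 in electronic energy, 57.4 with zero-point energy, 57.0 as an enthalpy, 58.4 as a free energy (harmonic, 1 atm), 58.0 as a free energy (low modes after Grimme, 1 M). A move of the standard state from 1 atm to 1 M changes neither free-energy barrier: one species goes in and one saddle point comes out in each reaction. What is left of the last step once the standard state is set aside, about 0.0 in the first reaction and about -0.5 kcal/mol in the second, is the low modes' treatment after Grimme.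

For the shift of H6 from C6 to N7, -3.5 kcal/mol is the first reaction's zero-point step; the 624 reactions from one molecule, where a hydrogen goes from carbon to nitrogen, have a median of -3.9, with the first tenth at -4.9 and the last at -3.1 kcal/mol: it lies between the two tenths. With the acetyl group going from C4 to O5, the second reaction's zero-point step, -1.4 kcal/mol, lies between the first and the last tenth of the 2,894 reactions from one molecule with no hydrogen among the atoms whose bonds form or break, whose changing bonds close a ring of four: median -1.9, first and last tenth -3.3 and -0.8 kcal/mol. Side by side, hydrogen shift and acetyl shift: adding zero-point energy moves the first reaction's barrier by -3.5 and the second reaction's by -1.4 kcal/mol: the first reaction's step is the lower by 2.1 kcal/mol. On the bonds to hydrogen counted above, above 2,500 cm-1 the first reaction has six modes in the reactant and five at the saddle point, the second six and six; in both the first count equals the number of bonds to hydrogen atoms. C6-H6 is the bond to hydrogen that breaks, and the modes above 2,500 cm-1 move the first reaction's barrier by -4.5 and the second's by -0.5 kcal/mol: the first reaction's part is the lower by 4.0 kcal/mol; all other modes together move the first's by +1.0 and the second's by -0.9 kcal/mol. Taking the hydrogen shift and the acetyl shift as a pair, the zero-point step is the lower where a hydrogen is among the atoms whose bonds form or break, as in 79 of 100 pairs of this kind. The modes above 2,500 cm-1 are the stretches of the bonds to hydrogen; in the first reaction the one such bond that breaks has no stretch of that kind at the saddle point: it has become the motion over the barrier, which carries no zero-point energy: so the first reaction's barrier with zero-point energy falls. Between the hydrogen shift in the cyano ring and the acetyl shift in the keto acid, the first reaction's barrier is the higher in both: by 3.8 kcal/mol in electronic energy and by 1.1 kcal/mol in free energy (low modes after Grimme, 1 M), a gap narrower by 2.7 kcal/mol.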